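Take `C1CC1[N+:6](=[CH2:5])[O-:9]` and `N#Cc1cccc([C:8]#[CH:7])c1`: onto which carbon of the triple bond does O9 go?

Read the structures before anything else. In the molecule with the cyclopropyl group, C5 is a methylene end joined by a double bond to N6, N6 bears the cyclopropyl group and a formal positive charge, and O9 bears a formal negative charge. That gives you three atoms in a row, with C5 and O9 as the two ends. In the molecule with the cyano group, C7 is the terminal carbon of the triple bond and holds a hydrogen, while C8 is joined to the benzene ring that carries the cyano group.

Both ends of the three-atom unit have to bond to the triple bond, and you can pair them in two ways. On the path named substituted carbon at oxygen, C5-C7 forms and O9-C8 forms. That path leads to `N#Cc1cccc([C:8]2=[CH:7][CH2:5][N:6](C3CC3)[O:9]2)c1`. On the path named substituted carbon at carbon, C5-C8 forms and O9-C7 forms. That path leads to `N#Cc1cccc([C:8]2=[CH:7][O:9][N:6](C3CC3)[CH2:5]2)c1`. C8 is the substituted carbon of the names: it takes O9 on one path and C5 on the other. Check the drawings: each product has a five-membered ring, and on each path C5-N6 drops to a single bond and C7-C8 drops to a double bond.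

So what is open? How far has each path come at its transition state, how high is each barrier, and what differs between the two saddle points?

When we speak of progress along a bond, note that the bond orders are of Wiberg's kind, in the IAO basis, at B3LYP-D3(BJ)/def2-SVP.

Now walk the substituted carbon at oxygen path to its saddle point, where the reacting atoms form a ring of five atoms. The optimised structure has lengths of 2.07 Å for C5-C7 and 2.33 Å for O9-C8 at the transition state of the substituted carbon at oxygen path. How far have those bonds changed? The two forming bonds have made 31% of their change in bond order on average.

Turn to the substituted carbon at carbon path, where the reacting atoms also form a ring of five atoms at the saddle point. There the calculation finds lengths of 2.23 Å for C5-C8 and 1.98 Å for O9-C7 at the transition state of the substituted carbon at carbon path. And the change in those bonds? The two forming bonds have made 33% of their change in bond order on average.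

Now to the energies: energies are given in electronic energy at ωB97M-V/def2-TZVP//B3LYP-D3(BJ)/def2-SVP in the gas phase and a barrier is counted from the separated molecules, unless something else is named. How high is each barrier? In the calculation, from the substituted carbon at carbon path to the substituted carbon at oxygen path the barrier in electronic energy above the separated molecules at ωB97M-V/def2-TZVP//B3LYP-D3(BJ)/def2-SVP in the gas phase goes down by 1.6 kcal/mol, from 13.5 kcal/mol to 11.9 kcal/mol. At this fork, the substituted carbon at oxygen path is favoured over the substituted carbon at carbon path, of the paths computed.

What sets the two saddle points apart? Begin with the overall progress of the forming bonds. The mean share of their change in bond order that the two forming bonds have made at the transition state of the substituted carbon at carbon path, 33%, and that at the transition state of the substituted carbon at oxygen path, 31%, are about the same. Next, how evenly do the two new bonds form on each path? The synchronicity at the transition state of the substituted carbon at carbon path, 0.94, is larger than that at the transition state of the substituted carbon at oxygen path, 0.68. Which new bond has come further on the path with the uneven pair? At the transition state of the substituted carbon at oxygen path, C5-C7 is further along than O9-C8. And on the other path? O9-C7 and C5-C8 are about equally far along at the transition state of the substituted carbon at carbon path. Where along the path do the saddle points stand? The transition state is early in both paths.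

What about the two ring products, measured against the starting molecules? The reaction energy in electronic energy between the separate, relaxed molecules of the two sides at ωB97M-V/def2-TZVP//B3LYP-D3(BJ)/def2-SVP in the gas phase on the substituted carbon at oxygen path, -53.0 kcal/mol, is lower than that on the substituted carbon at carbon path, -51.5 kcal/mol.

Compare the gap in the barriers with one last pair: the barrier in electronic energy above the separated molecules at B3LYP-D3(BJ)/def2-SVP in the gas phase on the substituted carbon at carbon path, 9.2 kcal/mol, is higher than that on the substituted carbon at oxygen path, 5.9 kcal/mol.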